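What can be read off the drawings before any number is asked for? To name the molecules, partner A is `CC[CH:2]=[N+:7]=[N-:5]`, which bears C2, N5 and N7, and partner B is `[CH:4]#[C:6]B(OC)OC`, which bears C4 and C6. In partner A, C2 carries an ethyl group and a hydrogen and is joined through N7 to the terminal nitrogen N5, with a formal positive charge on N7 and a formal negative charge on N5. In partner B, C6 carries the boron atom with its two methoxy groups, and C4 carries only a hydrogen. Two new bonds are needed: C2-C6 forms and N5-C4 forms. The product therefore holds a five-membered ring, with the ethyl group on its saturated carbon and the boron group on the ring double bond.

How would someone reason from the drawings alone? The forecaster reasoned that the carbon end of partner A should be the nucleophilic end, and that the empty orbital on boron should pull density out of the triple bond. It reasoned that the methoxy groups would temper this pull only partly. A barrier below that of an unactivated alkyne was therefore expected. The forecaster argued that donation from C2 into the alkyne should let C2-C6 run ahead, and that N5-C4 should trail because the terminal nitrogen was thought to be the poorer nucleophile. The carbon-carbon contact was expected to be the tighter of the two.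

What has to be known next is the geometry of the saddle point. The reacting atoms form a ring of five atoms there, and the optimised structure has 2.32 Å for C2-C6 and 2.16 Å for N5-C4 at the transition state. On the carbon-carbon contact, the forecast of 2.25 Å for C2-C6 came out 0.07 Å too short, which counts as a hit. The forecast of 2.45 Å for N5-C4 came out 0.29 Å too long.

How far has each new bond come? A word on the measure: by bond order is meant the Wiberg bond order in the IAO basis, by charge the IAO charge, at B3LYP-D3(BJ)/def2-SVP. On that measure, C2-C6 stands at 28% of its change in bond order at the transition state, and N5-C4 stands at 30% of its change in bond order. As to the sequence, the blind forecast that C2-C6 would be further along than N5-C4 at the transition state does not hold: at the transition state, N5-C4 and C2-C6 are about equally far along. The same analysis yields a synchronicity of 0.97 at the transition state, and this is an early transition state.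

Which partner gives electrons? In the calculation, partner A has given up 0.12 e of charge at the transition state. The orbital energies point along the same direction, because the gap from the HOMO of partner A to the LUMO of partner B at B3LYP-D3(BJ)/def2-SVP, 5.3 eV, is smaller than the gap from the HOMO of partner B to the LUMO of partner A at B3LYP-D3(BJ)/def2-SVP, 6.5 eV.

How high is the climb? The convention comes before the value: unless something else is named, an energy here is an electronic energy at ωB97M-V/def2-TZVP on geometries from B3LYP-D3(BJ)/def2-SVP in the gas phase, and a barrier is counted from the complex of the two partners. The step has a barrier of 17.5 kcal/mol in electronic energy above the complex of the two partners at ωB97M-V/def2-TZVP//B3LYP-D3(BJ)/def2-SVP in the gas phase. For the height, the blind forecast of 12.0 kcal/mol for the barrier in electronic energy above the complex of the two partners at ωB97M-V/def2-TZVP//B3LYP-D3(BJ)/def2-SVP in the gas phase came out 5.5 kcal/mol too low. Where does the step end? The ring closure comes with a -49.6 kcal/mol reaction energy in electronic energy between the minima at the two ends of the path at ωB97M-V/def2-TZVP//B3LYP-D3(BJ)/def2-SVP in the gas phase.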